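Notes on two reactions, the methyl member `CCC[NH2+:7][BH3-:4].C[CH:3]=[O:1]>>CCC[NH:7][BH2:4].C[CH2:3][OH:1]` and the hydrogen member `CCC[NH2+:7][BH3-:4].[CH2:3]=[O:1]>>CCC[NH:7][BH2:4].[CH3:3][OH:1]`

Taken from left to right as drawn, the one reaction is a transfer of two hydrogens from an amine borane to a carbonyl group and so is the other.

Same in both reactions: the left-hand side holds the amine borane, with a propyl chain on N7, N7 bonded to B4 and formal charges on both atoms, next to a carbonyl compound with C3 double-bonded to O1. The right-hand side holds an uncharged compound with the propyl chain on N7 and N7 bonded to B4, next to an alcohol. The bond changes are shared too. Two bonds form, H7-O1 and H4-C3. Two bonds break, H7-N7 and B4-H4. C3-O1 drops to a single bond. The one changed group stands on C3: a methyl group in the methyl member, a hydrogen atom in the hydrogen member. C3 is an atom whose bonds change, so on each side the group sits directly on such an atom: the carbonyl carbon on the left-hand side, the alcohol carbon on the right-hand side.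

A reaction energy is, for both members, the difference between the separate, relaxed molecules of the two sides, left-hand side subtracted from right-hand side; the reaction energies compared come from the single level B3LYP-D3(BJ)/def2-SVP, for the gas phase; the four numbers rest on the structures optimised at B3LYP-D3(BJ)/def2-SVP, on which the harmonic frequencies are computed at the same level; which member has the lower, that is the more negative, reaction energy is said only for differences above 1.0 kcal/mol; a molecule's zero-point-corrected energy takes in, beside the electronic energy, the energy that its harmonic vibrations keep at absolute zero.

For the reaction energy in electronic energy the calculation returns -19.9 kcal/mol for the methyl member and -25.4 kcal/mol for the hydrogen member; the two differ by 5.5 kcal/mol, with the hydrogen member the lower.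

The methyl member has a reaction energy of -18.0 kcal/mol in the zero-point-corrected energy, the hydrogen member one of -23.6 kcal/mol: a difference of 5.6 kcal/mol, and the hydrogen member lies lower.

Run the hydrogen member's reaction forwards and the methyl member's backwards, on paper: the energy of that exchange is the hydrogen member's reaction energy less the methyl member's.

The step from electronic energy to the zero-point-corrected energy changes the reaction energy of the methyl member by +1.9 kcal/mol and that of the hydrogen member by +1.8 kcal/mol: the difference goes from -5.5 kcal/mol to -5.6 kcal/mol, a change of 0.1 kcal/mol.

For this class the count runs over 271 pairs, which draw on 249 reactions: signs aside, the median is 1.5 kcal/mol for a reaction energy's shift and 0.2 kcal/mol for a difference's change, and 0.4 kcal/mol bounds the change in eight pairs out of ten; for the 198 pairs that can be ranked in electronic energy, the ranking in the zero-point-corrected energy is the same in 186, reversed in none and too close to call in 12; this pair was itself counted.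

Looking ahead to the next pair of this class, the difference in electronic energy is kept as the estimate in the zero-point-corrected energy, with 0.4 kcal/mol either way covering eight cases out of ten; in 186 of the 198 ranked pairs the lower member stays the same; for a single reaction energy the median shift is 1.5 kcal/mol, two times the difference's 0.2 kcal/mol or more; whether the harmonic treatment is right in itself, these counts do not say.

Held against that rule, this pair's difference changes by 0.1 kcal/mol, within the rule's 0.4 kcal/mol; the ranking is the same both times: the hydrogen member lies lower in electronic energy and in the zero-point-corrected energy.

How often such an estimate holds was counted on some computed cases of the class; for further cases it may hold less often.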